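Notes on one radical step, structures first: `n1c(noc1[C:1](=[CH2:8])[C@@H](O)/C=C/c1ccccc1)-c1ccccc1.[CH:3]1CCCCC1>>O[C@@H](/C=C/c1ccccc1)[C:1](c1nc(-c2ccccc2)no1)[CH2:8][CH:3]1CCCCC1`. In the substrate, C1 carries the oxadiazole ring and a carbon bearing the hydroxy group, and that carbon also holds an alkene capped by a phenyl ring. The oxadiazole ring has a phenyl ring of its own. C8 is a bare methylene, double-bonded to C1. In the cyclohexyl radical, C3 is the ring carbon with the unpaired electron, one hydrogen and two ring neighbours.

The step is an attack of a carbon radical at the unsubstituted end of a vinyl arene.

One bond forms, C8-C3, and C8-C1 drops to a single bond. In the product the unpaired electron sits on C1, which has three carbon neighbours.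

The forecaster reasoned that C8 lay open to attack because the large groups were both on C1. The forecaster argued that a nucleophilic radical and an electron-poor alkene made a polar match. A strongly exothermic step giving a stabilised radical on C1 should have an early transition state. The forming C8-C3 bond should then stay long. The forecaster reasoned that the transition state would be tighter than the partners in their weak contact, and that this would add a free-energy cost to the electronic barrier.

Now the geometry of the new bond. The optimised structures have C8-C3 at 2.37 Å at the saddle, set against C8-C3 measuring 1.54 Å at the product end.

The blind forecast of 2.32 Å for C8-C3 at the saddle point is 0.05 Å shorter than the calculated value.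

The alkene bond appears as C8-C1 measuring 1.33 Å at the path's start, C8-C1 measuring 1.35 Å at the saddle and C8-C1 measuring 1.49 Å at the path's product end.

How high is the climb? For the energies, gas-phase free energy (low modes after Grimme, at 298 K and 1 atm) is meant, measured from the two partners' complex. OrbMol v2 (a neural network potential) yielded energies and coordinates. This step has a barrier that comes to 6.3 kcal/mol. The start is one located arrangement of the partners, in one conformer, which need not be the lowest.

The blind guess of 8.0 kcal/mol for the barrier lies 1.7 kcal/mol over the calculated value.

Where does the step finish? The computation yields a -24.9 kcal/mol reaction energy from one end of the path to the other. The potential imitates ωB97M-V/def2-TZVPD.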